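Look at the groups in `CS[C:6]([O:9][CH2:1][C:4](c1ccncc1)=[CH2:7])=[S:3]>>CS[C:6](=[O:9])[S:3][CH2:7][C:4](c1ccncc1)=[CH2:1]`: C6 carries a methylthio group, the doubly bonded S3 and the oxygen O9. O9 leads on to the methylene carbon C1, C1 is joined to C4, and C4 bears the pyridine ring and the methylene end C7.

Which bonds have to change? S3-C7 forms and O9-C1 breaks. C6-O9 rises to a double bond and S3-C6 drops to a single bond. C1-C4 rises to a double bond and C4-C7 drops to a single bond. The step drawn here, read from left to right, is a concerted [3,3] rearrangement of an O-allylic thiono compound to the S-allylic thiolo compound. At the transition state the reacting atoms form a ring of six atoms, in a chair.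

What should the energies be, judged from the structures? The forecaster reasoned that trading a carbon-sulfur double bond for a carbon-oxygen double bond should drive the step. A thiocarbonyl was thought to be a weak pi system, and a carbonyl flanked by two sulfur atoms should be strongly stabilised. The forecaster judged that the pyridine ring would add little to the reaction energy, because the alkene should stay conjugated with it on both sides. The new carbon-sulfur bond should be weaker than the carbon-oxygen bond that is lost, and that was expected to take back some of the gain. For the barrier, the forecaster reasoned that soft polarisable sulfur would reach the alkene carbon easily. The bond to be broken would be a relatively weak carbon-oxygen bond to an allylic carbon.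

How high is the climb? What follows is electronic energy at ωB97M-V/def2-TZVP on geometries from B3LYP-D3(BJ)/def2-SVP in the gas phase wherever nothing else is named, with each barrier counted from the reactant at its lowest located minimum. The calculation finds a barrier in electronic energy above the reactant at its lowest located minimum at ωB97M-V/def2-TZVP//B3LYP-D3(BJ)/def2-SVP in the gas phase that comes to 29.2 kcal/mol. On the height of the climb, the blind forecast of 24.0 kcal/mol for the barrier in electronic energy above the reactant at its lowest located minimum at ωB97M-V/def2-TZVP//B3LYP-D3(BJ)/def2-SVP in the gas phase lies 5.2 kcal/mol under the calculated value.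

What becomes of that number when the kind of energy changes? With zero-point energy the path has a barrier in electronic energy with zero-point energy above the reactant at its lowest located minimum at ωB97M-V/def2-TZVP//B3LYP-D3(BJ)/def2-SVP in the gas phase that comes to 27.6 kcal/mol. Enthalpy brings a barrier in enthalpy above the reactant at its lowest located minimum at ωB97M-V/def2-TZVP//B3LYP-D3(BJ)/def2-SVP in the gas phase that comes to 27.4 kcal/mol. Free energy comes as a barrier in free energy (harmonic, 1 atm) above the reactant at its lowest located minimum at ωB97M-V/def2-TZVP//B3LYP-D3(BJ)/def2-SVP in the gas phase that comes to 28.5 kcal/mol. The low-mode treatment yields a barrier in free energy (low modes after Grimme, 1 atm) above the reactant at its lowest located minimum at ωB97M-V/def2-TZVP//B3LYP-D3(BJ)/def2-SVP in the gas phase that comes to 28.1 kcal/mol. A standard state says at which pressure or concentration each species is taken when its free energy is counted, and for a dissolved species that is a fixed concentration. On the concentration footing the step has a barrier in free energy (harmonic, 1 M) above the reactant at its lowest located minimum at ωB97M-V/def2-TZVP//B3LYP-D3(BJ)/def2-SVP in the gas phase that comes to 28.5 kcal/mol. With the low-mode treatment that footing yields a barrier in free energy (low modes after Grimme, 1 M) above the reactant at its lowest located minimum at ωB97M-V/def2-TZVP//B3LYP-D3(BJ)/def2-SVP in the gas phase that comes to 28.1 kcal/mol.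

And on the same geometries at other levels? On the geometries optimised at B3LYP-D3(BJ)/def2-SVP, the saddle point's and those of the minima on both sides, the barrier in electronic energy above the reactant at its lowest located minimum in the gas phase comes to 24.8 kcal/mol at B3LYP-D3(BJ)/def2-SVP, 23.5 kcal/mol at B3LYP-D3(BJ)/6-31G(d), 30.1 kcal/mol at ωB97X-D/def2-TZVP and 29.2 kcal/mol at ωB97M-V/def2-TZVP. Set against the geometry's own level, going from B3LYP-D3(BJ)/def2-SVP to B3LYP-D3(BJ)/6-31G(d)//B3LYP-D3(BJ)/def2-SVP, in electronic energy in the gas phase, lowers the barrier, counted from the reactant at its lowest located minimum, by 1.3 kcal/mol. Going from B3LYP-D3(BJ)/def2-SVP to ωB97X-D/def2-TZVP//B3LYP-D3(BJ)/def2-SVP, in electronic energy in the gas phase, raises the barrier, counted from the reactant at its lowest located minimum, by 5.3 kcal/mol.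

Where does the step lead? The path yields a -9.2 kcal/mol reaction energy in electronic energy between the minima at the two ends of the path at ωB97M-V/def2-TZVP//B3LYP-D3(BJ)/def2-SVP in the gas phase. The geometry's own level gives a -7.1 kcal/mol reaction energy in electronic energy between the minima at the two ends of the path at B3LYP-D3(BJ)/def2-SVP in the gas phase. The separated molecules show a -14.0 kcal/mol reaction energy in electronic energy between the separate, relaxed molecules of the two sides at ωB97M-V/def2-TZVP//B3LYP-D3(BJ)/def2-SVP in the gas phase. As for the reaction energy, the blind forecast of -13.0 kcal/mol for the reaction energy in electronic energy between the separate, relaxed molecules of the two sides at ωB97M-V/def2-TZVP//B3LYP-D3(BJ)/def2-SVP in the gas phase lies 1.0 kcal/mol over the calculated value and counts as a hit.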